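When five reactions differ in a single group, which quantity goes along with their barriers? Before that can be asked properly, a sceptic has to know what the five have in common, and the drawn structures can tell. Take the cyclobutyl member as drawn: `c1ccc([C:1]#[N+:7][S-:2])cc1.C1CC([CH:3]=[CH2:9])C1>>c1ccc([C:1]2=[N:7][S:2][C@@H:3](C3CCC3)[CH2:9]2)cc1`.

What are the reacting atoms? One molecule, `[S-:2][N+:7]#[C:1]c1ccccc1`, is the same in all five members. It holds a chain of C1, N7 and S2, with a phenyl ring on C1, a positive formal charge on N7 and a negative one on S2. The other molecule, `[CH2:9]=[CH:3]C1CCC1`, brings the double bond C9-C3. What has to change between the two sides? Two bonds form, C1-C9 and S2-C3. C9-C3 drops to a single bond. C1-N7 is drawn triple on the left and double on the right, and the formal charges on N7 and S2 are gone on the right. The product, `c1ccc([C:1]2=[N:7][S:2][C@@H:3](C3CCC3)[CH2:9]2)cc1`, holds a five-membered ring with one sulfur, one nitrogen and three carbons. Read around that ring, the atoms run C1, N7, S2, C3, C9. The phenyl ring stays as drawn in every member.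

What, then, differs? Only the group on C3, the carbon that takes up S2, while C9 bears hydrogens alone in all five. Here that group is cyclobutyl, a saturated ring of four carbons bound through one of them. In `[CH2:9]=[CH:3]C(=O)N(C)C` the group is dimethylcarbamoyl, bound through its carbonyl carbon. In `[CH2:9]=[CH:3]OC(C)C` it is isopropoxy, bound through oxygen. In `[CH2:9]=[CH:3]c1ccsc1` it is 3-thienyl, a five-membered ring holding sulfur and bound through a ring carbon. In `[CH2:9]=[CH:3]c1c(F)c(F)c(F)c(F)c1F` it is pentafluorophenyl, a six-membered carbon ring with fluorine on each carbon but the one that is bound. For the dimethylcarbamoyl member the calculation also records a shape, s-cis: the oxygen of the carbonyl group on C3 lies on the same side of its bond to C3 as the double bond C9-C3.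

The atom bound to C3 sorts the members into two groups: oxygen for the isopropoxy member, carbon for the other four. Among those four, three groups are rings and one, dimethylcarbamoyl, holds no ring. As drawn, no bond to the varied group forms or breaks in any member. Does a group that stays intact as drawn change the barrier at all, and by how much?

Those are questions for the energies, and an energy means nothing until its convention is known: the setting, unless another is named: electronic energy, ωB97M-V/def2-TZVP//B3LYP-D3(BJ)/def2-SVP, the gas phase, with a barrier measured from the separated molecules. How high, then, are the barriers? The lowest barrier in electronic energy above the separated molecules at ωB97M-V/def2-TZVP//B3LYP-D3(BJ)/def2-SVP in the gas phase in the series is 4.7 kcal/mol, for the dimethylcarbamoyl member. Next comes a barrier of 6.5 kcal/mol in electronic energy above the separated molecules at ωB97M-V/def2-TZVP//B3LYP-D3(BJ)/def2-SVP in the gas phase for the pentafluorophenyl member. The oxygen-bound group and the sulfur-containing ring stand side by side: the barrier in electronic energy above the separated molecules at ωB97M-V/def2-TZVP//B3LYP-D3(BJ)/def2-SVP in the gas phase for the 3-thienyl member, 8.9 kcal/mol, is higher than that for the isopropoxy member, 7.8 kcal/mol. The saturated ring brings a barrier of 8.1 kcal/mol in electronic energy above the separated molecules at ωB97M-V/def2-TZVP//B3LYP-D3(BJ)/def2-SVP in the gas phase for the cyclobutyl member. The five barriers span a range of 4.2 kcal/mol between the lowest and the highest value of the barrier in electronic energy above the separated molecules at ωB97M-V/def2-TZVP//B3LYP-D3(BJ)/def2-SVP in the gas phase in the series.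

A careful reader now takes one quantity at a time. Does the reaction energy change from member to member along with the barrier? In rising order of the reaction energy in electronic energy between the separate, relaxed molecules of the two sides at ωB97M-V/def2-TZVP//B3LYP-D3(BJ)/def2-SVP in the gas phase: the cyclobutyl member, -53.9 kcal/mol, and the dimethylcarbamoyl member, -53.7 kcal/mol, about the same; the isopropoxy member, -50.9 kcal/mol, and the pentafluorophenyl member, -50.9 kcal/mol, and the 3-thienyl member, -50.4 kcal/mol, about the same.

The bonds come next, and any talk of them needs a definition: by bond order is meant the Wiberg bond order in the IAO basis, by charge the IAO charge, at B3LYP-D3(BJ)/def2-SVP. Where on the path does the saddle point stand? The transition state is early in all five members. How far have the new bonds come? On average the two forming bonds stand at 24% of their change in bond order at the transition state of the isopropoxy member, and on average the two forming bonds stand at 26% of their change in bond order at the transition state of the pentafluorophenyl member. Beside these two, on average the two forming bonds stand at 25% of their change in bond order at the transition state of the cyclobutyl member.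

How evenly do the two bonds change? The calculation finds a synchronicity of 0.85 at the transition state of the dimethylcarbamoyl member, a synchronicity of 0.90 at the transition state of the cyclobutyl member and a synchronicity of 0.75 at the transition state of the isopropoxy member. Alongside stand a synchronicity of 0.83 at the transition state of the 3-thienyl member and a synchronicity of 0.84 at the transition state of the pentafluorophenyl member.

That leaves the atoms themselves, and what has to be known there is the charge on each of the two that join. Begin with the sulfur. The optimised structures carry S2 with a charge of 0.04 e at the transition state of the dimethylcarbamoyl member, S2 with a charge of 0.01 e at the transition state of the cyclobutyl member and S2 with a charge of -0.08 e at the transition state of the isopropoxy member. With them belong S2 with a charge of 0.02 e at the transition state of the 3-thienyl member and S2 with a charge of 0.03 e at the transition state of the pentafluorophenyl member. Does the charge on S2 at the transition state go along with the barrier?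

Among the five members, in three of the four pairs that differ in both, the lower barrier in electronic energy above the separated molecules at ωB97M-V/def2-TZVP//B3LYP-D3(BJ)/def2-SVP in the gas phase goes with the more positive charge on S2 at the transition state, in the other one with the more negative; in four further pairs the barrier differs though that charge does not.

Now C3, the atom that bears the varied group. Here the saddle points hold C3 with a charge of -0.18 e at the transition state of the dimethylcarbamoyl member, C3 with a charge of -0.11 e at the transition state of the cyclobutyl member and C3 with a charge of 0.10 e at the transition state of the isopropoxy member. With them belong C3 with a charge of -0.11 e at the transition state of the 3-thienyl member and C3 with a charge of -0.13 e at the transition state of the pentafluorophenyl member. Does the charge on C3 at the transition state go along with the barrier?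

Among the five members, in five of the six pairs that differ in both, the lower barrier in electronic energy above the separated molecules at ωB97M-V/def2-TZVP//B3LYP-D3(BJ)/def2-SVP in the gas phase goes with the more negative charge on C3 at the transition state, in the other one with the more positive; in two further pairs the barrier differs though that charge does not.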